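The methoxycarbonyloxy member: `COC(=O)O[C:3]1=[C:8](C(=O)OC)[C:1](=[O:5])[C:2](=[O:9])[O:6]1>>COC(=O)O[C:3]([C:8](C(=O)OC)=[C:1]=[O:5])=[O:6].[C-:2]#[O+:9]`. The chloro member: `COC(=O)[C:8]1=[C:3](Cl)[O:6][C:2](=[O:9])[C:1]1=[O:5]>>COC(=O)[C:8]([C:3](Cl)=[O:6])=[C:1]=[O:5].[C-:2]#[O+:9]`. Each of the two reactions drawn here, read from left to right, is a loss of carbon monoxide from a furan-2,3-dione to an alpha-oxoketene.

The single change between the two structures is the group on C3: the methoxycarbonyloxy member bears a methoxycarbonyloxy group there, attached through one of its oxygen atoms, and the chloro member bears a chlorine atom. The rest of the two reactants is identical. Each reactant is a five-membered ring of O6, C2, C1, C8 and C3. C2 is a ring carbonyl carbon, double-bonded to O9 and joined to the ring oxygen O6. C1 is the neighbouring ketone carbon, double-bonded to O5. C8 carries the methyl ester group and is double-bonded to C3. In both members, O6-C2 and C2-C1 break, and C2 leaves with O9 as carbon monoxide. The ring opens into a chain: O6-C3 rises to a double bond, C8-C3 drops to a single bond, and C1-C8 rises to a double bond, while C2-O9 rises to a triple bond in the carbon monoxide. The varied group sits on C3, which is an end of neither breaking bond. C3 is joined directly to O6, an end of O6-C2. The second product is an open-chain alpha-oxoketene: C8 bears the ketene unit of C1 and O5, the methyl ester group, and the carbonyl carbon C3. That carbon, double-bonded to O6, keeps the methoxycarbonyloxy group in one member and the chlorine atom in the other.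

Which barrier is the lower is said only for gaps over 1.0 kcal/mol; both kinds of energy rest on the geometries computed at B3LYP-D3(BJ)/def2-SVP, and the harmonic frequencies are computed there too; the two barriers have one kind of zero: the reactant at its lowest located minimum; all barriers here come from one level, B3LYP-D3(BJ)/def2-SVP, in the gas phase; the zero-point-corrected energy is the electronic energy plus the zero-point energy of the harmonic vibrations. In electronic energy one finds a barrier of 22.4 kcal/mol for the methoxycarbonyloxy member and of 20.8 kcal/mol for the chloro member: the two lie 1.6 kcal/mol apart, and the chloro member has the lower barrier. The methoxycarbonyloxy member comes to a barrier of 19.8 kcal/mol in the zero-point-corrected energy, the chloro member to one of 18.2 kcal/mol: the two lie 1.6 kcal/mol apart, and the chloro member has the lower barrier. The barriers move by -2.6 kcal/mol for the methoxycarbonyloxy member and by -2.6 kcal/mol for the chloro member between electronic energy and the zero-point-corrected energy; the gap, the chloro member's barrier less the methoxycarbonyloxy member's, stays at -1.6 kcal/mol: no move, to the tenth. Across 345 counted pairs of 238 reactions in this class, the sizes of the moves have these medians: 2.8 kcal/mol for a barrier, 0.1 kcal/mol for a gap; for eight of ten gaps the move is 0.2 kcal/mol or less; among the 196 pairs with a called gap in electronic energy the order is the same in the zero-point-corrected energy for 191, the other way round for none and too close to call for 5; the count holds this pair too. Where a further pair of the class comes in, the gap in the zero-point-corrected energy is usually found within 0.2 kcal/mol of the gap in electronic energy; a barrier by itself moves by 2.8 kcal/mol in the median, at least twice as far as a gap (0.1 kcal/mol); these numbers leave aside how near the harmonic treatment comes to the truth. This pair's own move of the gap, 0.0 kcal/mol, lies within the 0.2 kcal/mol of eight in ten; the chloro member has the lower barrier in electronic energy and in the zero-point-corrected energy alike: the order holds.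

How often such an estimate holds was counted on some computed cases of the class; for further cases it may hold less often.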